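Look at the atoms that are about to react, and at what sits on them. In `CO[B:8](OC)[CH2:3]/[CH:2]=[CH:4]\C` the boron atom B8 carries two methoxy groups and the methylene carbon C3. C3 is joined to C2, and C2 is double-bonded to C4, which bears a methyl group and one hydrogen. In `FC(F)(F)[CH:5]=[O:1]` the carbonyl carbon C5 bears a hydrogen and a trifluoromethyl group, and its double bond runs to O1. You can now read the whole reaction as drawn: `CO[B:8](OC)[CH2:3]/[CH:2]=[CH:4]\C.FC(F)(F)[CH:5]=[O:1]>>CO[B:8](OC)[O:1][C@@H:5](C(F)(F)F)[C@@H:4](C)[CH:2]=[CH2:3]`. As drawn, from left to right, this step is an allylboration of an aldehyde.

Which bonds change? Two bonds form: C4-C5 and B8-O1. One bond breaks: C3-B8. Three others change their order: C2-C3 rises to a double bond, C4-C2 drops to a single bond, and O1-C5 drops to a single bond. Which carbon of the boron partner meets the aldehyde carbon? It is C4, the end of the double bond that carries the methyl group, and C3, the carbon that held boron, is a different atom. And where does boron end up? On O1, the oxygen of the same aldehyde.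

What do these atoms form at the saddle point? There the reacting atoms B8, O1, C5, C4, C2 and C3 form a ring of six atoms, a chair.

What is new in the product, `[CH2:3]=[CH:2][C@H:4](C)[C@@H:5]([O:1][B:8](OC)OC)C(F)(F)F`? Boron now bears three oxygens, and the new link C4-C5 joins two stereocentres as drawn: C5 carries O1 and the trifluoromethyl group, and C4 carries the methyl group and a vinyl group that ends in C3.

Both barriers are electronic energies in the gas phase, counted from the complex of the two partners, on geometries from B3LYP-D3(BJ)/def2-SVP. The barriers here count from the complex to which the two molecules first bind: at B3LYP-D3(BJ)/def2-SVP it lies 11.3 kcal/mol below them, and from them the barrier would read -2.6 kcal/mol, a negative number. One caution: in a basis of this size each partner borrows the other's basis functions once the two are close, which lowers the complex and the transition state by a few kcal/mol against the separated molecules (basis-set superposition). From B3LYP-D3(BJ)/def2-SVP to B3LYP-D3(BJ)/def2-TZVP this step's barrier goes from 8.7 kcal/mol to 11.8 kcal/mol: by +3.1 kcal/mol. That move has a median of +3.2 kcal/mol in its class (112 steps computed alike) and runs from +2.5 kcal/mol to +3.6 kcal/mol in eight of ten: this step lies inside that span. For a next step of this class computed alike: add the class's median to the barrier at B3LYP-D3(BJ)/def2-SVP and allow for 0.7 kcal/mol: in eight of ten or more of these steps the sum lay that near the barrier at B3LYP-D3(BJ)/def2-TZVP. For this step too the sum came within the allowance: 11.9 kcal/mol, 0.1 kcal/mol from its barrier at B3LYP-D3(BJ)/def2-TZVP; without the median added the miss is 3.1 kcal/mol; this step is one of the 112 steps counted.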